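What sits on and beside the reacting atoms? The reaction as drawn is `[CH3:3][OH:6].CCOC(=O)C(C)(C)[CH:2]=[O:5]>>[CH2:3]=[O:6].CCOC(=O)C(C)(C)[CH2:2][OH:5]`. As drawn, from left to right, this step is an uncatalysed transfer of two hydrogens from an alcohol to a carbonyl group.

What does the alcohol bring? It is methanol, `[CH3:3][OH:6]`. C3 carries three hydrogens, H3 among them, and is single-bonded to O6. O6 carries H6. The molecule holds one carbon, so C3 has hydrogens as its only substituents beside O6.

What does the carbonyl partner bring? It is the aldehyde `CCOC(=O)C(C)(C)[CH:2]=[O:5]`. C2 carries one hydrogen of its own, is double-bonded to O5 and is joined to a neighbouring carbon. That neighbouring carbon bears two methyl groups and an ethyl ester group, and it has no hydrogen. O5 is bonded to C2 alone. The ester group has a carbonyl group of its own, and none of the bonds of the ester group stands among those that change.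

Which bonds to hydrogen change? Methanol gives up one hydrogen from carbon and one from oxygen. H3-C3 breaks and H3-C2 forms. O6-H6 breaks and H6-O5 forms. So two bonds to hydrogen break and two form, each hydrogen going to an atom of the same element as the one it came from.

What happens between carbon and oxygen? C3-O6 rises to a double bond. C2-O5 drops to a single bond. No carbon-carbon bond forms or breaks.

What stands on the right? One product is formaldehyde, `[CH2:3]=[O:6]`, with two hydrogens left on C3. The other is the alcohol `CCOC(=O)C(C)(C)[CH2:2][OH:5]`, where C2 now bears two hydrogens and O5 bears the former H6.

Geometries from B3LYP-D3(BJ)/def2-SVP; on them electronic energies in the gas phase, barriers from the separated molecules. Between B3LYP-D3(BJ)/def2-SVP and ωB97M-V/def2-TZVP this step's barrier moves by +8.7 kcal/mol: from 19.6 kcal/mol to 28.3 kcal/mol. That move has a median of +9.2 kcal/mol in its class (123 steps computed alike) and runs from +8.6 kcal/mol to +10.0 kcal/mol in eight of ten: this step lies inside that span. The barrier at B3LYP-D3(BJ)/def2-SVP with the class's median added came within 0.8 kcal/mol of the barrier at ωB97M-V/def2-TZVP in eight of ten or more of these steps: allow for as much on a next step of the class. On this step itself 19.6 kcal/mol with the median added gives 28.8 kcal/mol, 0.5 kcal/mol from the 28.3 kcal/mol at ωB97M-V/def2-TZVP: within that allowance; with nothing added the two barriers lie 8.7 kcal/mol apart; this step is one of the 123 steps counted.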